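`COC(=O)[C@]1(SC)C[C@H:5]2[CH:3]=[N:2][C@@H:6]1[N:8]=[N:7]2>>COC(=O)[C@]1(SC)C[CH:5]=[CH:3][N:2]=[CH:6]1.[N:7]#[N:8]`

`CC[C@]1(C(=O)OC)C[C@@H:5]2[CH:3]=[N:2][C@H:6]1[N:8]=[N:7]2>>CC[C@]1(C(=O)OC)C[CH:5]=[CH:3][N:2]=[CH:6]1.[N:7]#[N:8]`

Read from left to right, both reactions drawn here are of one class: each is a retro-Diels-Alder loss of dinitrogen from the bridged adduct of an azine and an alkene or allene.

The bicyclic skeleton is common to the methylthio member and the ethyl member. C5 and C6 are its bridgeheads, and three bridges of two atoms join them: C3 and N2, linked by a carbon-nitrogen double bond; N7 and N8, linked by a nitrogen-nitrogen double bond; and a methylene carbon on C5, bonded to a quaternary ring carbon on C6. In both reactions two bonds break, C5-N7 and N8-C6, and no bond forms between atoms that were unbonded. C5-C3 rises to a double bond, C6-N2 rises to a double bond, and N2-C3 drops to a single bond. N7-N8 becomes a triple bond. The one group that is changed stands on the quaternary carbon, which also bears a methyl ester group in both members: the methylthio member carries a methylthio group there, attached through sulfur, and the ethyl member an ethyl group. This unlabelled carbon is bonded directly to C6 and is separated from C5 by the methylene carbon, so the changed group sits next to a reacting atom. Each member gives dinitrogen and a six-membered ring containing one nitrogen. That ring retains the quaternary carbon with both of its substituents.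

No structure is optimised anew for the other kind of energy: geometries and harmonic frequencies are those of B3LYP-D3(BJ)/def2-SVP; either member's barrier starts from the reactant at its lowest located minimum; all barriers here come from one level, B3LYP-D3(BJ)/def2-SVP, in the gas phase; which barrier is the lower is said only for gaps over 1.0 kcal/mol; a free energy here means 298.15 K and an ideal gas at 1 atm for every molecule.

The methylthio member's barrier stands at 8.6 kcal/mol and the ethyl member's at 7.6 kcal/mol in electronic energy; with 1.0 kcal/mol between the two, the barriers are too close to call.

The barriers in free energy are 6.5 kcal/mol for the methylthio member and 5.4 kcal/mol for the ethyl member; between the two lies a gap of 1.1 kcal/mol, the ethyl member being the lower.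

The methylthio member's barrier moves by -2.1 kcal/mol from electronic energy to free energy, the ethyl member's by -2.2 kcal/mol; the ethyl member's barrier less the methylthio member's makes a gap of -1.0 kcal/mol before the change and of -1.1 kcal/mol after, a move of 0.1 kcal/mol.

For the 416 pairs counted in this class, which 385 reactions make up, 2.2 kcal/mol is the median size of a barrier's move and 0.1 kcal/mol that of a gap's; eight of ten gaps move by 0.3 kcal/mol or less; taken over the 71 pairs whose gap is called in electronic energy: the same order in free energy in 44, the other order in none, too close to call in 27; this pair is one of those counted.

As for a further pair of this class, the gap in free energy is estimated as the gap in electronic energy, plus or minus 0.3 kcal/mol in eight cases of ten; a barrier by itself moves by 2.2 kcal/mol in the median, at least twice as far as a gap (0.1 kcal/mol); these numbers are on the change of the kind of energy alone, not on how true the harmonic treatment is.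

Worked on this pair: a move of 0.1 kcal/mol, within the allowance of 0.3 kcal/mol; in electronic energy the two are too close to call; in free energy the ethyl member has the lower barrier.

How often such an estimate holds was counted on some computed cases of the class; for further cases it may hold less often.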